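I start with what is drawn. The diene is `CC/[CH:7]=[CH:4]/[CH:2]=[CH2:8]`. An ethyl group sits on C7, one end of the diene. C8, the other end, is a bare methylene. C4 and C2 lie between them. The aldehyde is `c1coc(C[CH:1]=[O:3])c1`. C1 is the carbonyl carbon and O3 is its oxygen. A methylene on C1 links it to a furan ring.

The carbonyl must add across C7 and C8. The reacting atoms form a ring of six atoms. That gives me a fork. In the ortho orientation, C7-C1 forms and C8-O3 forms. In the meta orientation, C8-C1 forms and C7-O3 forms. Either way, C1-O3, C7-C4 and C2-C8 drop to single bonds. C4-C2 rises to a double bond. Each orientation comes as exo and as endo. That makes four paths. The ortho pair ends at `CC[C@H]1C=CCO[C@@H]1Cc1ccco1` for exo and `CC[C@H]1C=CCO[C@H]1Cc1ccco1` for endo. The meta pair ends at `CC[C@@H]1C=CC[C@H](Cc2ccco2)O1` for endo and `CC[C@H]1C=CC[C@H](Cc2ccco2)O1` for exo.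

A blind forecast would start from the orbital coefficients at the two ends of the diene. The forecaster reasoned that C8 should hold the larger coefficient and C7 the smaller one. It reasoned that C1 should be the carbonyl end with the larger coefficient. The forecaster expected that large would match large, with C1 on C8 and O3 on C7. The forecaster thought that O3 would tolerate the ethyl-bearing C7 better than the substituted C1 would. It judged that the ortho pairing would force the ethyl group and the furylmethyl group adjacent. The forecaster expected that both meta paths would lie below both ortho paths. It argued that the furan ring should gain a dispersion contact over the diene backbone in the endo geometry and nothing in the exo geometry. The forecaster expected that this contact would tip each pair toward endo. The forecaster reasoned that the barriers would rise from endo meta through exo meta and endo ortho to exo ortho.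

For the calculation, energies are given in electronic energy at ωB97M-V/def2-TZVP//B3LYP-D3(BJ)/def2-SVP in the gas phase and a barrier is counted from the separated molecules, unless something else is named. The blind forecast that the barriers would rise in the order the endo meta path, the exo meta path, the endo ortho path and the exo ortho path holds as far as the calculation tells them apart: in rising order of the barrier in electronic energy above the separated molecules at ωB97M-V/def2-TZVP//B3LYP-D3(BJ)/def2-SVP in the gas phase: the endo meta path, 20.3 kcal/mol, and the exo meta path, 21.2 kcal/mol, about the same; the endo ortho path, 23.6 kcal/mol; the exo ortho path, 25.2 kcal/mol.

Now I walk each path to its saddle point. One convention comes along: by bond order is meant the Wiberg bond order in the IAO basis, at B3LYP-D3(BJ)/def2-SVP. In the calculation, the exo ortho path shows 2.08 Å for C7-C1 and 1.98 Å for C8-O3 at the transition state of the exo ortho path. C7-C1 has made 47% of its change in bond order, and C8-O3 has made 40% of its change in bond order. The optimised saddle point of the endo ortho path has 2.05 Å for C7-C1 and 1.99 Å for C8-O3 at the transition state of the endo ortho path. C7-C1 has made 48% of its change in bond order, and C8-O3 has made 40% of its change in bond order.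

The meta pair comes next. The endo meta path has 1.98 Å for C8-C1 and 2.12 Å for C7-O3 at the transition state of the endo meta path. C8-C1 has made 51% of its change in bond order, and C7-O3 has made 31% of its change in bond order. I note one thing on this path: at the transition state of the endo meta path, C7-O3 is less advanced than C8-C1. The exo meta path comes to 2.04 Å for C8-C1 and 2.06 Å for C7-O3 at the transition state of the exo meta path. C8-C1 has made 48% of its change in bond order, and C7-O3 has made 35% of its change in bond order.

Where do these saddle points sit along the way? The transition state is central in all four paths.

Now the gaps, all taken from the endo meta path. Inside the meta pair, the barrier in electronic energy above the separated molecules at ωB97M-V/def2-TZVP//B3LYP-D3(BJ)/def2-SVP in the gas phase of the exo meta path and that of the endo meta path lie 0.9 kcal/mol apart, which counts as about the same. The endo meta path and the exo meta path lie too close to name a winner. Across to endo ortho, the barrier in electronic energy above the separated molecules at ωB97M-V/def2-TZVP//B3LYP-D3(BJ)/def2-SVP in the gas phase of the endo ortho path lies 3.3 kcal/mol above that of the endo meta path. For exo ortho, the barrier in electronic energy above the separated molecules at ωB97M-V/def2-TZVP//B3LYP-D3(BJ)/def2-SVP in the gas phase of the exo ortho path lies 4.9 kcal/mol above that of the endo meta path.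

Now the reaction energies. In rising order of the reaction energy in electronic energy between the separate, relaxed molecules of the two sides at ωB97M-V/def2-TZVP//B3LYP-D3(BJ)/def2-SVP in the gas phase: the endo meta path, -31.3 kcal/mol, and the exo meta path, -30.9 kcal/mol, about the same; the endo ortho path, -27.5 kcal/mol, and the exo ortho path, -27.3 kcal/mol, about the same.

Does the reaction energy go along with the barrier here?

Among the four paths, in every pair that differs in both, the lower barrier in electronic energy above the separated molecules at ωB97M-V/def2-TZVP//B3LYP-D3(BJ)/def2-SVP in the gas phase goes with the lower reaction energy between the separate, relaxed molecules of the two sides; in one further pair the barrier differs though the reaction energy does not.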